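How far along its path does the saddle point of this step lie, how does that position go with the reaction energy, and does this step go with its class?

The groups at the reacting atoms can be read off the reaction as drawn: `O=c1o[cH:9][cH:7][cH:5][c:1]1Cl.C[C:2]#[C:4]Br>>C[C:2]1=[C:4](Br)[C@H:9]2OC(=O)[C@:1]1(Cl)[CH:5]=[CH:7]2`. The ring partner is `O=c1o[cH:9][cH:7][cH:5][c:1]1Cl`, a pyrone with six ring atoms, five of them carbon and one oxygen. Of its two reacting atoms, C1 carries a chlorine atom and is bonded to the carbonyl carbon of the ring, while C9 carries a hydrogen atom and is bonded to the ring oxygen. Between these two stand C5 and C7, each with one hydrogen atom. The other partner is `C[C:2]#[C:4]Br`, an alkyne with two different ends: C2 carries a methyl group and C4 carries a bromine atom. As drawn, from left to right, this step is a Diels-Alder reaction of a 2-pyrone with an alkyne.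

The drawn product is `C[C:2]1=[C:4](Br)[C@@H:9]2[CH:7]=[CH:5][C@@:1]1(Cl)C(=O)O2`. Two bonds form in this step. C1-C2 joins the chlorine-bearing carbon of the pyrone to the methyl-bearing end of the alkyne, and C9-C4 joins the oxygen-bearing carbon of the pyrone to the bromine-bearing end. No bond breaks as drawn. The other changes lie in the bonds between the reacting atoms and their neighbours. C5-C7 rises to a double bond, C1-C5 drops to a single bond, and C7-C9 drops to a single bond. C2-C4 drops from a triple bond to a double bond. Each reacting atom keeps the group it carried: chlorine stays on C1, hydrogen on C9, the methyl group on C2 and bromine on C4. The carbonyl carbon and the ring oxygen also stay bonded to each other, and in the product they form a bridge between C1 and C9. A new ring of six carbons runs through C1, C2, C4, C9, C7 and C5.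

At B3LYP-D3(BJ)/def2-SVP in the gas phase: electronic energies, counted from the complex of the two partners; a bond's progress is the share made of its change in Wiberg bond order between the path's two ends. The step has a barrier of 24.8 kcal/mol and a reaction energy of -31.9 kcal/mol. The saddle point has C1-C2 at 2.57 Å (bond order 0.21) and C9-C4 at 2.05 Å (bond order 0.42). The 375 steps of its class, computed alike, have a median of 33% for how far the two forming bonds have come at the saddle point, and eight of ten lie between 31% and 34%; here it is 32% on the mean: this step lies at the lower edge of that span, within a point of its end. These steps split at their median reaction energy, -32.2 kcal/mol: the more downhill half has its saddle points at a median of 32%, the other half at 34%: in this class the bonds have come less far at the saddle points of the more downhill steps; this step is of the less downhill half. Three classes computed alike, in the order of their median reaction energies, each with that median and with the median of how far the bonds have come at its saddle points: an oxidation of a sulfide or thiophene at sulfur by a peracid, 80 steps: -41.9 kcal/mol, 26%; this step's class, 375 steps: -32.2 kcal/mol, 33%; a Nazarov cyclisation, 147 steps: -5.0 kcal/mol, 41%. Eight of ten or more of the steps of this step's class keep within 2 points of its median; allow for as much on a next step of the class; less far the more downhill that next step is. At the more reliable ωB97M-V/def2-TZVP the median reaction energy for the oxidation of a sulfide or thiophene at sulfur by a peracid would be about -52 kcal/mol in place of -41.9 kcal/mol.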